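The reaction `CC(NO)[CH:4](N)[CH2:2][NH2:5]>>[NH2+:5]=[CH-:2].CC(NO)[CH2:4]N` starts from `CC(NO)[CH:4](N)[CH2:2][NH2:5]`, where an amino group sits on each of the two neighbouring carbons C4 and C2. A carbon-hydrogen bond forms, a carbon-carbon bond breaks, a carbon-hydrogen bond breaks and a carbon-nitrogen single bond becomes a double bond: this step and the other members of its class, steps that start from one molecule, taken from two public data sets and computed anew, share this pattern of bonds. In the steps of one class the same bonds change and the same ones share an atom; the members have at most 10 non-hydrogen atoms. The reactant is an open chain of four carbons. Its end carbon C2 is a methylene group that carries H2, a further hydrogen and the amino nitrogen N5. C4, bonded to C2, carries one hydrogen, an unlabelled amino group and a carbon that bears a methyl group and a hydroxyamino group. H2 starts on C2 and ends on C4: C2-H2 breaks and C4-H2 forms. C4-C2 breaks in the same step, which separates C2 and N5 from the chain, and C2-N5 rises to a double bond. At the saddle point, C4, C2 and H2 form a ring of three atoms, and N5 lies outside it. One molecule gives two products. One product, `[CH-:2]=[NH2+:5]`, holds the new carbon-nitrogen double bond; C2 bears one hydrogen and a formal negative charge, and N5 bears two hydrogens and a formal positive charge. The other product, `CC([CH2:4]N)NO`, holds the new C4-H2 bond, and C4 there bears two hydrogens beside its amino group. The two barriers told here count from the minimum at the reactant end of the path; in this class one molecule passes through the saddle point; all at B3LYP-D3(BJ)/def2-SVP, geometries and harmonic frequencies too, as an ideal gas at 298.15 K and 1 atm. A free energy of activation holds more than the electronic barrier: the changes in zero-point energy and thermal enthalpy, and the entropy change times minus the temperature. In free energy the barrier of this step reads 68.9 kcal/mol, in electronic energy 74.9 kcal/mol: they differ by the correction, -6.0 kcal/mol. Taken alone the entropy term amounts to -1.3 kcal/mol; with one molecule, translation is kept and rotation nearly so, and what changes is vibration. 89 steps of the class are counted: their median correction is -5.5 kcal/mol, and four of five run from -6.4 kcal/mol to -4.3 kcal/mol; this step's correction lies inside that range. An estimate for a further step of the class: its electronic barrier with 5.5 kcal/mol taken off, give or take 1.2 kcal/mol; at least four counted steps in five bear that out. The rule's answer for this step is 69.4 kcal/mol, the calculated barrier 68.9 kcal/mol; they part by 0.5 kcal/mol: inside the margin. With the geometries unchanged, a better level, ωB97M-V/def2-TZVP, gives this step an electronic barrier of 82.2 kcal/mol.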